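Which bonds change in this reaction, and how high is its barrier?

Start with what the drawing shows at the reacting atoms, which carry labels in this reaction: `Clc1ccc(/[CH:8]=[CH:4]\[CH2:1][SiH3:2])cc1>>Clc1ccc([C@@H:8]([SiH3:2])[CH:4]=[CH2:1])cc1`.

As drawn, from left to right, this step is a 1,3-silyl shift of an allylsilane.

The left-hand molecule is an open chain of three carbons attached to a benzene ring. C8 is the chain carbon joined directly to the ring, and it bears one hydrogen. C4 is the middle carbon of the chain and also bears one hydrogen. C1 is the other end of the chain: it bears two hydrogens and the silyl group, whose silicon atom, Si2, carries three hydrogens of its own. The double bond lies between C8 and C4, and the drawing places the ring and C1 cis to each other across it. The benzene ring has six carbons, with a chlorine atom para to the carbon that holds C8.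

Both molecules hold the same atoms, so the right-hand molecule is an isomer of the left-hand one. One bond forms, one breaks, and two change their order. Si2-C1 breaks, and C1 keeps its two hydrogens as a methylene end. Si2-C8 forms, and C8 now bears the silyl group, the ring, one hydrogen and C4: four different groups, drawn as a stereocentre of one configuration. C4-C8 drops to a single bond, and C1-C4 rises to a double bond, with C4 still bearing its one hydrogen. No bond of the ring changes, and the chlorine stays where it was drawn.

B3LYP-D3(BJ)/def2-SVP, gas phase, for energies, geometries and harmonic frequencies alike; in this class one molecule passes through the saddle point, and both barriers count from the reactant at its lowest located minimum.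

Vibrations keep half a quantum each even at absolute zero: the zero-point energy; its change on the way to the saddle point goes into the barrier.

In electronic energy 48.4 kcal/mol, with zero-point energy 47.3 kcal/mol: this reaction's correction comes to -1.1 kcal/mol.

In the 145 reactions counted for this class the median correction is -1.1 kcal/mol, four in five from -1.3 kcal/mol to -0.9 kcal/mol.

For a further reaction of the class: its electronic barrier less 1.1 kcal/mol, margin 0.2 kcal/mol: enough in at least four of five counted reactions.

Here: 48.4 kcal/mol less 1.1 kcal/mol leaves 47.3 kcal/mol, against 47.3 kcal/mol computed: 0.0 kcal/mol apart, inside the margin.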